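`C=C/[CH:6]=[N+:1](/C)[O-:3].C/[CH:8]=[N:2]/C`

C6-C8 and O3-N2 are the two bonds to be made in `C=C/[CH:6]=[N+:1](/C)[O-:3].C/[CH:8]=[N:2]/C>>C=C[C@H:6]1[N:1](C)[O:3][N:2](C)[C@@H:8]1C`. The step drawn here, read from left to right, is a 1,3-dipolar cycloaddition of a nitrone to an imine. This way round is one of two ways in which these two partners could add; calculation alone does not settle which way such partners take in an experiment. In the nitrone, C6 is joined by a double bond to N1 and carries one hydrogen and a vinyl group. N1 bears a methyl group and a positive formal charge, and a single bond joins it to O3, which bears a negative formal charge. The partner is an imine with a double bond between C8 and N2; C8 carries one hydrogen and a methyl group, and N2 carries a methyl group. No bond is drawn as broken outright: C6-N1 drops to a single bond, and C8-N2 drops to a single bond. The product is a ring of five atoms with no formal charge on N1 or O3, in which O3 stands between N1 and N2. C6 and C8 are stereocentres of the product, each with its configuration drawn. The transition state is the endo one, with the methyl group on C8 pointing to the side of N1. The geometries are those optimised in the gas phase, and a solvent model enters by single-point energies on them; barriers are heights above the separated molecules; every barrier here is an electronic energy at B3LYP-D3(BJ)/def2-SVP. The barrier of this step is 27.8 kcal/mol in a conductor-like polarizable continuum model of acetonitrile, 27.3 kcal/mol in the SMD (solvation model based on density) continuum model of acetonitrile: the change of model shifts the barrier by -0.5 kcal/mol. Looking at all 65 counted steps of this class, eight of ten shifts lie from -1.7 kcal/mol to -0.6 kcal/mol, around a median of -1.1 kcal/mol; this step does not belong to those counted and lies above that span; like most steps that carry a note of their own, this step was left out of the count. Where a further step of this class comes in, the class's rule gives that step's barrier in the SMD model of acetonitrile as the one in the conductor-like model of acetonitrile less 1.1 kcal/mol, the margin being 0.6 kcal/mol, the span's greatest distance from the median; the margin takes up the spread of the shift: how near a continuum model comes to a real solvent is another matter; with 0.6 kcal/mol of margin on 1.1 kcal/mol, eight cases of ten share the sign of the shift, while its size runs from -1.7 kcal/mol to -0.6 kcal/mol. Worked through for this step, 27.8 kcal/mol less 1.1 kcal/mol equals 26.7 kcal/mol; in the SMD model of acetonitrile the calculation finds 27.3 kcal/mol, and that leaves 0.6 kcal/mol, inside the margin; had nothing been taken off, only 0.5 kcal/mol would lie between the two: this step is served better without the rule; the margin goes by the span's longer side, so a step past the end that lies nearer the median may still be inside it.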